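A: Take the step as drawn: `C/[C:1](=[CH:7]/[C:9](c1ccccc1F)=[O:8])[O:3][CH:4]=O>>C[C:1](/[CH:7]=[C:9](/c1ccccc1F)[O:8][CH:4]=O)=[O:3]`. On the left, C1 carries a methyl group and O3, and O3 carries the formyl carbon C4, which has one hydrogen and a doubly bonded oxygen of its own.

B: And next to C1?

A: C1 is double-bonded to C7, a carbon with one hydrogen. C7 is joined to C9, which carries O8 as a ketone oxygen and a benzene ring with fluorine on the ring carbon next to the point of attachment.

B: Then O3 and O8 stand at the two ends of one chain, with C1, C7 and C9 between them?

A: Yes, three carbons link them. On the right of the arrow the formyl group sits on the other oxygen. C4 is bonded to O8, and O3 has become the ketone oxygen on C1.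

B: What happens to the double bonds in that chain?

A: They trade places. The reactant has C1 double-bonded to C7 and C9 double-bonded to O8. The product has C1 double-bonded to O3 and C9 double-bonded to C7.

B: Is the product merely the reactant drawn again?

A: No, the two are isomers. The ends of the chain differ: methyl on C1, the fluorinated ring on C9. In the reactant the formyl group is on the oxygen at the methyl end, and in the product it is on the oxygen at the ring end.

B: Does anything outside this one molecule take part?

A: Nothing does, as drawn: there is one species on each side of the arrow. The formyl group keeps its hydrogen and its doubly bonded oxygen, and the benzene ring and its fluorine stay as they were.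

B: How high is the pass for this transfer?

A: Energies are electronic, at B3LYP-D3(BJ)/def2-SVP; the barrier is counted from the minimum at the reactant end of the path; each number in a solvent rests on single points at the gas-phase geometries and is set against the gas phase; 0.5 kcal/mol or less counts as about the same. For this formyl transfer, the calculation finds a barrier of 10.4 kcal/mol in the gas phase.

B: In the conductor-like model acetonitrile lowers the barrier by 0.2 kcal/mol and toluene lowers it by 0.1 kcal/mol: both count as about the same as in the gas phase.

A: In SMD acetonitrile lowers the barrier by 0.5 kcal/mol and toluene lowers it by 0.5 kcal/mol: both count as about the same as in the gas phase.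

B: The conductor-like model and SMD lie within 0.5 kcal/mol of each other in the barrier, for each solvent.

A: By charge is meant the IAO charge.

B: The labelled atoms are the chain carbons C1, C7 and C9, the oxygens O3 and O8 at its ends, and the formyl carbon C4: O8-C4 forms, O3-C4 breaks, C9-C7 rises to a double bond, C1-O3 rises to a double bond, O8-C9 drops to a single bond and C7-C1 drops to a single bond.

A: The labelled atoms bear about as much charge, whatever its sign, at the transition state as at the reactant end of the path.

B: Of every 100 steps computed alike whose labelled atoms bear about as much charge, signs aside, at the transition state, acetonitrile in the conductor-like model lowers the barrier in 51, leaves it about the same in 33 and raises it in 16: this step is one of the 33 with about the same barrier; in SMD acetonitrile leaves this step's barrier about the same.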